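What has to be made and broken in `S(=O)(c1ccc(C(F)(F)F)cc1)(=O)NC(=O)c1c(NC(=O)Cn2c[c:8]([Cl:6])nc(NC(NC(C)(C)C)=O)c2=O)cccc1.C[NH:9]C>>O=c1c(NC(=O)NC(C)(C)C)n[c:8]([NH+:9](C)C)cn1CC(=O)Nc1ccccc1C(NS(c1ccc(C(F)(F)F)cc1)(=O)=O)=O.[Cl-:6]`? The bond C8-N9 forms and the bond C8-Cl6 breaks. The step is an attack by a neutral amine at a chlorine-bearing heteroaryl carbon. The substrate holds a six-membered ring with two nitrogen atoms and a carbonyl group. C8 is the ring carbon that bears Cl6, and it stands beside one ring nitrogen. N9 carries two methyl groups and one hydrogen. In the product N9 keeps that hydrogen and bears a positive formal charge, and Cl6 stands apart as chloride. Two neutral reactants thus give a pair of ions.

How high is the barrier to this step? A sceptic wants two things settled before accepting any single number: which kind of energy is meant, and from where the count runs. Here the measure is gas-phase electronic energy, from the isolated molecules, if nothing else is said. Both energies and geometries were computed with OrbMol v2, a neural network potential. On that convention the step has a barrier that comes to 29.1 kcal/mol in electronic energy above the isolated molecules. A single starting conformer underlies the barrier.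

Is that number enough? What do the vibrations add to it? The treatment of low modes after Grimme gives each vibration an entropy between that of a harmonic oscillator and that of a free rotor, the softer the vibration the closer to the rotor, while zero-point energy and enthalpy stay harmonic. The barrier from the separated molecules goes up by 15.3 kcal/mol as free energy (298 K and 1 atm, Grimme's treatment of low modes) replaces electronic energy. The step then has a barrier that comes to 44.4 kcal/mol in free energy above the separated molecules.

From where else can the count run? The two partners can also be taken as one pair, held together at the reactant side. The step then has a barrier that comes to 39.7 kcal/mol in electronic energy above the partners' complex. Counting from the partners' complex instead of the isolated molecules puts 10.6 kcal/mol on the electronic barrier. The same pair also has a barrier that comes to 40.9 kcal/mol in free energy above the two partners' complex.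

And the products, the cation bearing N9 and the chloride? This step has a reaction energy that comes to 1.1 kcal/mol in electronic energy from one end of the path to the other, where the products lie together as an ion pair (a count that starts at the reactant complex). The potential was built to copy ωB97M-V with def2-TZVPD. The energy of the saddle point was lowered by three tenths of a kcal/mol, a correction fitted to DFT on like steps.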